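What does this step do to its atoms, and what can it tell me about a further step of its class?

Look at what sits on the reacting atoms in the drawing, `c1ccc([C:1]([CH:4]=[C:5]=[O:9])=[O:2])cc1.FC(F)(F)[CH:3]=[O:8]>>FC(F)(F)[C@H:3]1[O:2][C:1](c2ccccc2)=[CH:4][C:5](=[O:9])[O:8]1`: a phenyl group on C1, one hydrogen on C4, and one hydrogen with a trifluoromethyl group on C3.

The step drawn here, read from left to right, is a [4+2] cycloaddition of an alpha-oxoketene with a carbonyl compound to a 1,3-dioxin-4-one.

On the left stand two separate molecules. In the alpha-oxoketene, C1 is the carbon of a ketone group, double-bonded to O2 and singly bonded to C4. C4 is double-bonded to C5, and C5 is double-bonded to O9, which gives the ketene end of the molecule. The second molecule is an aldehyde, with C3 double-bonded to O8.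

On the right stands one molecule, and it holds a six-membered ring of four carbon atoms and two oxygen atoms. The chain O2, C1, C4, C5 comes from the alpha-oxoketene, and C3 and O8 come from the aldehyde. Two bonds are new: O2-C3 forms, and C5-O8 forms. O2-C1 drops to a single bond, C4-C5 drops to a single bond, and C3-O8 drops to a single bond, while C1-C4 rises to a double bond. No pair of atoms bonded on the left comes apart on the right. C3 now bears both ring oxygen atoms and is a stereocentre, drawn with one configuration. C5 stands between O8 and C4, with O9 outside the ring.

The geometries come from B3LYP-D3(BJ)/def2-SVP and stay the same at both levels; reaction energies are differences between the separate, relaxed molecules of the two sides; the energies are electronic, in the gas phase.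

At B3LYP/def2-SVP this step's reaction energy is -30.4 kcal/mol; at B3LYP-D3(BJ)/def2-SVP it is -36.5 kcal/mol: the reaction energy shifts by -6.1 kcal/mol.

Among the 473 steps counted for this class, the shift has its median at -6.1 kcal/mol; -7.6 kcal/mol to -4.3 kcal/mol holds eight of ten; among those counted, this step lies inside that span.

Given a further step of the class, take 6.1 kcal/mol off the value at B3LYP/def2-SVP, and the result estimates that step's reaction energy at B3LYP-D3(BJ)/def2-SVP; 1.8 kcal/mol is the margin (how far that span reaches from its median); the margin is on the shift between the two levels alone, not on how accurate either level is.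

On this step -30.4 kcal/mol less 6.1 kcal/mol gives -36.5 kcal/mol, which is the value computed at B3LYP-D3(BJ)/def2-SVP to the tenth.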